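Notes to self on this step: `n1(c(=O)oc2c1cccc2)CN([CH:6]1CC1)Cc1ccsc1.O=C1c2ccccc2C([N:7]1[O:3])=O>>s1ccc(c1)CN([C:6]1CC1)Cn1c(oc2c1cccc2)=O.c12C(=O)[N:7]([OH:3])C(c2cccc1)=O`.

On seeing the structures, the forecaster thought the new H6-O3 bond should be only moderately strong because the oxyl radical would be stabilised and its nitrogen electron-poor, though the second reason is mistaken, as an electron-poor nitrogen strengthens that bond. It reasoned that the transfer would then rely on a weak enough C6-H6 bond. A hydrogen next to an amine nitrogen would normally be activated, since the lone pair could delocalise into the developing radical. The forecaster argued that the ring would work against this. Cyclopropane carbon-hydrogen bonds were expected to be unusually strong, with high s character. The cyclopropyl radical was expected to stay pyramidal, with weaker overlap to the nitrogen lone pair. The forecaster also thought the lone pair would be less available, with an electron-withdrawing ring nitrogen on the neighbouring methylene. It concluded that the barrier should sit clearly above that for an ordinary carbon next to an amine. For the geometry the forecaster pictured a somewhat late transition state. It expected C6-H6 to be well stretched there and H6-O3 to be short. The forecaster had the drawings, the bonds that change, the method and the questions, and no number.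

This is a hydrogen atom transfer to the phthalimide N-oxyl radical. Reading the drawing again: C6 is a carbon of the three-membered ring and is bonded to the amine nitrogen. That nitrogen also carries a methylene to the thiophene ring and a methylene to the ring nitrogen of the benzoxazolone. C6-H6 breaks and H6-O3 forms. In the drawn products the former H6 is bonded to O3, and C6 has lost its hydrogen.

Now the energy of the step. The zero is the two partners' complex, with gas-phase electronic energy. Both energies and geometries are those of OrbMol v2 (a neural network potential). The potential imitates ωB97M-V with def2-TZVPD. A small network taught on like steps at the potential's target DFT level corrected the electronic energies. The step as drawn carries a 10.3 kcal/mol reaction energy, between the two end minima, the products staying together as one complex. The calculation shows an activation barrier of 17.6 kcal/mol. The blind forecast of 16.0 kcal/mol for the barrier proved 1.6 kcal/mol too low. The start is one located arrangement of the partners, in one conformer, which need not be the lowest.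

On to the geometry, beginning at the imide. Around O3 the calculation yields N7-O3 at 1.25 Å at the start of the path, an N7-O3 distance of 1.33 Å at the saddle point and an N7-O3 distance of 1.36 Å at the end of the path.

Next, the bond being cut. The reactant has C6-H6 measuring 1.09 Å at the path's start, and the saddle point has C6-H6 measuring 1.25 Å at the saddle. The guess of 1.32 Å for C6-H6 came out 0.07 Å too long.

Last, the bond being made. The product has an H6-O3 separation of 1.00 Å at the path's end, and the saddle point has H6-O3 at 1.31 Å in the transition structure. The guess of 1.20 Å for H6-O3 ended up 0.11 Å too short. Zero-point energy is not part of the electronic energies, and a hydrogen moves in this step.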